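Bonds to make and break, going by the labels in `N#C[C:8](=[CH2:4])[CH:1](N)[NH2:2]>>N#C[C:8]1([NH2:2])[CH2:4][CH:1]1N`: C1-C4 and C8-N2 have to form, C1-N2 has to break, and C8-C4 drops to a single bond. In this step, as in every member of its class, a carbon-carbon bond forms, a carbon-nitrogen bond forms, a carbon-nitrogen bond breaks and a carbon-carbon double bond becomes a single bond; the members are steps that start from one molecule, all from two public data sets and recomputed here. In the steps of one class the same bonds change and the same ones share an atom; the members have at most 10 non-hydrogen atoms.

The reactant `[CH2:4]=[C:8](C#N)[CH:1](N)[NH2:2]` is an open-chain molecule. C4 is its terminal methylene, joined by the double bond to C8. C8 carries the cyano group and is joined to C1 by a single bond. C1 holds one hydrogen and two amino groups on the same carbon, and N2 is one of those two nitrogens. C1 and C4 are both bonded to C8 and not to each other in the reactant. The amino group of N2 changes its carbon: it leaves C1 and ends up on C8, the neighbouring alkene carbon. At the saddle point the reacting atoms form a ring of four atoms. The product `N#C[C:8]1([NH2:2])[CH2:4][CH:1]1N` is a cyclopropane: the new C1-C4 bond closes a three-membered ring of C1, C4 and C8. C8 now bears the cyano group and the amino group of N2, C1 one amino group and one hydrogen, C4 two hydrogens.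

Gas phase, electronic energies, barriers from the minimum at the reactant end of the path; the geometries come from B3LYP-D3(BJ)/def2-SVP. The barrier of this step: 74.5 kcal/mol at M06-2X/def2-TZVP; 73.2 kcal/mol at ωB97M-V/def2-TZVP; the move, -1.3 kcal/mol. Among the 182 steps of its class computed alike the median move is -1.1 kcal/mol; between -2.2 kcal/mol and -0.2 kcal/mol lie eight of ten: this step lies inside that span. The rule to carry over to a next step of this class computed alike: barrier at M06-2X/def2-TZVP plus the class's median gives the barrier at ωB97M-V/def2-TZVP, within 1.1 kcal/mol for eight of ten or more of the steps counted. Two distances for this step: 1.3 kcal/mol between its barriers at M06-2X/def2-TZVP and at ωB97M-V/def2-TZVP as they stand, 0.2 kcal/mol once the median is added (73.4 kcal/mol): the latter is within the allowance. This step belongs to the 182 steps counted.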